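Which bonds change between the labelled atoms in this step, how far and which way is its barrier corrected, and what margin belongs to a further reaction of its class?

In the reactant `C[C:2]#[N+:7][N-:3][C:1](c1ccoc1)=[O:4]`, a methyl group sits on C2, and C1 bears a furan ring, bound through a ring carbon that has no bond to the ring oxygen. The product is `C[c:2]1[n:7][n:3][c:1](-c2ccoc2)[o:4]1`. As drawn, from left to right, this step is a ring closure of an N-acyl nitrile imine to a 1,3,4-oxadiazole.

The reactant holds an open chain of five atoms, joined as C2, N7, N3, C1, O4. C2 is bound to N7 by a triple bond, and N7 carries the formal positive charge. N3 carries the formal negative charge and has a single bond to each of its two neighbours, N7 and C1. C1 is bound to O4 by a double bond, so O4 is the oxygen of a carbonyl group. C2 and O4 stand at the two ends of the chain, with no bond between them in the reactant.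

The new bond C2-O4 joins these two ends, so a ring closes. C2-N7 drops from a triple to a double bond. N3-C1 rises to a double bond. C1-O4 drops to a single bond. One bond forms and none breaks. The bond between the two nitrogens is drawn single on both sides, and the methyl group and the furan ring are drawn unchanged.

What is new in the product is a five-membered ring of C2, N7, N3, C1 and O4, with no formal charge on any atom. C2 now bears the methyl group as a ring substituent, and C1 bears the furan ring in the same way.

Counted from the reactant at its lowest located minimum; in this class one molecule passes through the saddle point; all at B3LYP-D3(BJ)/def2-SVP in the gas phase, the geometries and harmonic frequencies too. Added here is the change in zero-point energy, the energy that a molecule's vibrations keep even at absolute zero. This reaction's barrier: 7.0 kcal/mol in electronic energy, 6.6 kcal/mol with zero-point energy; the correction is -0.4 kcal/mol. Over 97 counted reactions of the class: a median of -0.4 kcal/mol, -0.5 kcal/mol to -0.3 kcal/mol for four in five. For a further reaction of the class: its electronic barrier less 0.4 kcal/mol, margin 0.1 kcal/mol: enough in at least four of five counted reactions. Here: 7.0 kcal/mol less 0.4 kcal/mol leaves 6.6 kcal/mol, against 6.6 kcal/mol computed: 0.0 kcal/mol apart, inside the margin.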